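Faced with `Clc1cc2[c:6](=[O:3])[nH:9]ccc2cc1O[C@H]1CCNC1.C[OH:5]>>c1c(c(cc2cc[n:9][c:6](c21)[OH:3])O[C@@H]1CNCC1)Cl.C[OH:5]`, the forecaster pictured the methanol bridging the ring amide in a cyclic arrangement. The step is a proton shift from a nitrogen to the oxygen of the carbonyl group beside it, with methanol carrying the proton. The forecaster was given the structures, the bonds that change, the method and the questions, and no number. It reasoned that O5 would accept H9 from N9 while H5 moved to O3. Both motions should belong to one concerted event. The forecaster argued that in the gas phase nothing would stabilise separated charge, and that the two proton motions would stay coupled. An ion pair or a separate intermediate was thought to be unlikely. The two molecules should be well bound to each other in the reactants, and part of this binding should be given up at the transition state. The bridge was thought to make the shift easier than a direct one. Methanol should serve as a somewhat better relay than water because its oxygen should be more basic. The forecaster inferred a value for the barrier from these points.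

The forecaster expected the step to be mildly uphill because the amide should be strongly stabilised. The chloro group and the ether substituent should matter little, since both should sit far from the reacting atoms. The carbonyl oxygen should pull H5 early, and this should make O5 more basic. The forecaster reasoned that O5 would then pull H9 from N9. A slightly uphill step should have a somewhat product-like transition state. The forecaster concluded that H9 would lie near the centre between N9 and O5, slightly nearer O5. It expected a stretched N9-H9 bond and an H9-O5 bond slightly shorter than that.

Counting starts at the complex of both partners, with gas-phase electronic energy. The source of both energies and geometries is OrbMol v2, a neural network potential. The potential was trained to match ωB97M-V/def2-TZVPD. A small network taught on like steps at the potential's target DFT level adjusted the electronic energies and left the geometries unchanged. For this proton shift the computation yields an activation barrier of 16.7 kcal/mol. The blind guess of 16.0 kcal/mol for the barrier lay 0.7 kcal/mol too low. Over the whole step the energy balance is a reaction energy of 4.9 kcal/mol between the minima at either end, where the products lie together as one complex. The barrier is counted from one conformer and arrangement of the partners, and a lower one may exist.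

The geometry comes next. In the drawn structures H5-O5 breaks and O3-H5 forms, while N9-H9 breaks and H9-O5 forms. O3-C6 drops to a single bond. For the methanol hydrogen H5, the optimised structures set an H5-O5 distance of 0.98 Å at the path's reactant end beside H5-O5 of length 1.23 Å at the transition state. O3 binds H5 with an O3-H5 length of 1.20 Å at the saddle point and an O3-H5 distance of 0.99 Å at the end of the path. GFN2-xTB gave the bond orders, of Wiberg's kind. Around H5 stand O3-H5 with a bond order of 0.43 in the transition structure and H5-O5 with a bond order of 0.41. The carbonyl link carries O3-C6 with a bond order of 1.34.

The bonds around H9 come next. Their bond orders read as N9-H9 with a bond order of 0.43 and H9-O5 with a bond order of 0.44. On the ring side, the calculation yields N9-H9 at 1.02 Å at the start of the path and an N9-H9 distance of 1.27 Å at the saddle point. The guess of 1.27 Å for N9-H9 turned out right to the printed digit. On the methanol side, O5 holds H9 with H9-O5 at 0.98 Å at the path's product end, set beside H9-O5 measuring 1.22 Å at the saddle point. The guess of 1.21 Å for H9-O5 ended up 0.01 Å too short. Electronic energies contain no zero-point energy, while a hydrogen moves in this step.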